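In `COC(OC)[C:2]1=[C:6](C)[CH2:9][N:4]=[N:7][CH2:5]1` a dimethoxymethyl group sits on C2 and a methyl group on C6, and these two neighbouring carbons share the one carbon-carbon double bond of the ring. Each of them has a methylene neighbour in the ring: C5 is bonded to C2, and C9 is bonded to C6. The methylene carbons in turn link the carbon part of the ring to the two nitrogens: C5 is bonded to N7, C9 is bonded to N4, and a double bond joins N4 and N7. The ring counts six atoms, four carbons and two nitrogens, and no atom bears a formal charge. The reaction as drawn is `COC(OC)[C:2]1=[C:6](C)[CH2:9][N:4]=[N:7][CH2:5]1>>COC(OC)[C:2]([C:6](C)=[CH2:9])=[CH2:5].[N:4]#[N:7]`. Reading across the arrow, C9-N4 breaks and C5-N7 breaks, so two bonds break and the ring opens. The two nitrogens leave as `[N:4]#[N:7]`, and N7-N4 rises to a triple bond. The four carbons of the ring stay bonded in a chain, where C9-C6 rises to a double bond, C2-C5 rises to a double bond and C6-C2 drops to a single bond. The result is the diene `[CH2:9]=[C:6](C)[C:2](=[CH2:5])C(OC)OC`, with the methyl group still on C6, the dimethoxymethyl group still on C2, and C5 and C9 as its two methylene ends. The drawn reactant holds two double bonds; the drawn products hold two double bonds and one triple bond. Neither substituent holds a bond that changes. How high is the barrier to this loss of dinitrogen? No structure was relaxed in a solvent: each number there rests on single points at the gas-phase geometries and is set against the gas phase; energies are electronic, at B3LYP-D3(BJ)/def2-SVP, the barrier counted from the minimum at the reactant end of the path; 0.5 kcal/mol or less counts as about the same. The calculation gives this ring opening a barrier of 10.9 kcal/mol in the gas phase. With the conductor-like model, acetonitrile raises the barrier by 2.1 kcal/mol; toluene raises it by 1.2 kcal/mol. With SMD, acetonitrile raises the barrier by 2.7 kcal/mol; toluene raises it by 1.6 kcal/mol. The two continuum models part most for acetonitrile: SMD gives a barrier 0.6 kcal/mol higher than the conductor-like model. Charges are IAO charges. The labelled atoms as drawn are the ring atoms C2, C6, C9, N4, N7 and C5: at them C9-N4 and C5-N7 break, C9-C6 and C2-C5 rise to double bonds, N7-N4 rises to a triple bond, and C6-C2 drops to a single bond. The labelled atoms bear about as much charge, whatever its sign, at the transition state as at the reactant end of the path. In every 100 steps computed alike whose labelled atoms bear about as much charge, signs aside, at the transition state, acetonitrile in the conductor-like model lowers the barrier in 51, raises it in 16 and leaves it about the same in 33: this step belongs to the 16 with the higher barrier; in SMD acetonitrile raises this step's barrier.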